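In the structures as drawn, `c1cc(c(cc1)OC)C([CH2:3][C@@:1]1([O:7][C:6](C)=[O:5])c2c(c(ccc2Cl)Cl)NC1=O)=O>>C(=O)(c1c(OC)cccc1)/[CH:3]=[C:1]1\c2c(ccc(c2NC1=O)Cl)Cl.[O:7]=[C:6](C)[OH:5]`, C1 carries the acetate through O7 and is bonded as well to a lactam carbonyl carbon, to an aromatic ring carbon and to C3. C3 is a methylene carbon, and its remaining carbon neighbour is a ketone carbonyl carbon; the aryl ring on that ketone bears a methoxy group. The drawn reactant holds a five-membered lactam ring fused to a benzene ring with two chlorine substituents.

The reaction is a loss of acetic acid from an acetate.

Two bonds break, C1-O7 and C3-H3, and one forms, O5-H3. H3 is one of the two hydrogens on C3, and O5 is the carbonyl oxygen of the acetate. In the drawn acid, O5 bears the former H3 and O7 is the carbonyl oxygen, so the two oxygens exchange their roles on C6: C6-O5 becomes a single bond and O7-C6 rises to a double bond. C3-C1 becomes double in the product.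

Throughout this discussion, bond orders are Wiberg's, from GFN2-xTB. What remains open can be put as questions. Does H3 lie nearer to C3 or to O5 in the transition structure? How far has each bond changed there?

As reference lengths, the calculation gives C1-O7 at 1.45 Å at the path's start and C3-H3 measuring 1.08 Å at the reactant end. On the other side of the step stands O5-H3 measuring 0.98 Å at the path's end. The transition state shows an O5-H3 length of 1.10 Å and C1-O7 at 1.73 Å and C3-H3 at 1.55 Å in the transition state.

Around H3, the optimised structure shows an O5-H3 bond order of 0.58 beside a C3-H3 bond order of 0.22. Between the two carbons that become doubly bonded and the departing oxygen, the computed values are a C1-O7 bond order of 0.51 and a C3-C1 bond order of 1.20. On the acetate carbon C6, the two oxygens show a C6-O5 bond order of 1.40 and an O7-C6 bond order of 1.45.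

How high does this saddle point lie, and where does the step finish? For the energies, gas-phase electronic energy is meant, counted from the minimum on the reactant side.

The neural network potential OrbMol v2 provided geometries and energies. The potential was trained to match ωB97M-V in def2-TZVPD. The electronic energies were corrected by a small network trained on similar steps at the potential's target DFT level.

Computed for this step is a barrier of 41.9 kcal/mol. The balance of the step in the calculation is a reaction energy of 1.6 kcal/mol between the path's two minima, with the products together as one complex. One starting conformer stands behind the barrier. Zero-point energy is missing from the electronic energies, while a hydrogen moves in this step. A hydrogen bond that is not drawn joins the former H3 to a bridging oxygen at the end.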